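`c1ccc2c(c1)[nH][c:3](=[O:4])[c:2](-[c:8]1[cH:1]ccc[c:7]1[CH3:11])[c:10]2-[c:9]1ccnc[cH:6]1`

You asked what it costs this ring to turn, and the answer starts with the neighbours of the moving part, the bond C8-C2, which joins the methyl-bearing benzene ring to the quinolinone: `c1ccc2c(c1)[nH][c:3](=[O:4])[c:2](-[c:8]1[cH:1]ccc[c:7]1[CH3:11])[c:10]2-[c:9]1ccnc[cH:6]1`. Of the four atoms beside the axis, C7 bears a methyl group, C1 bears a hydrogen, C10 bears an aryl ring and C3 bears a carbonyl oxygen. No bond forms or breaks: this is a rotation around the bond between two aromatic rings, through the plane. Going through the plane brings C7 past C3 and C1 past C10.

The forecaster, working from the drawing alone, saw an axis with a single open ortho position and expected the start to lie close to perpendicular, with the tolyl ring avoiding both the carbonyl oxygen O4 and the pyridyl ring, which also stood upright. It allowed a small tilt, reasoning that H1 could lean toward the pyridyl face for a weak contact with that ring's electrons. For the passage through the plane it chose the easier route, which kept the methyl away from the aryl group and sent it past the compact oxygen, perhaps with faint attraction through a methyl hydrogen. Even so, it judged the meeting of methyl and oxygen severe, while on the other edge H1 ran into C10 and C9. The pyridyl ring, it reasoned, could stay upright and present only its face, yet still had to bend away. Angle splaying and out-of-plane bending at C2 and C8 were taken to relieve part of the strain, and some conjugation was thought to return in the flat form. These reasons led it to a barrier typical of a hindered biaryl of this kind.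

Now for the calculation. Both energies and geometries were taken from OrbMol v2, a neural network potential. The twist about C8-C2 moves from about 70° before the turn to 8° at the saddle and to about 70° after the turn. The guess of 80° for the twist at the start was about 10° too wide. At the saddle point the dihedral angle C7-C8-C2-C10 comes to 172°. On the edge where C7 faces C3, the closest contact at the saddle point is H11···O4 at 2.27 Å. On the edge where C1 faces C10, the closest contact at the saddle point is H1···C9 at 2.16 Å. Before the turn the angle C8-C2-C10 is 123°, at the saddle point 126°, after the turn 123°. The group joined through C10-C9 turns as well.

Now the cost you asked about. The measure is gas-phase electronic energy, from the starting form. The ring needs a climb of 26.1 kcal/mol to the saddle point. The barrier comes from one initial conformer. The guess of 20.0 kcal/mol for the barrier ended up 6.1 kcal/mol too low. The potential imitates ωB97M-V with def2-TZVPD. The end lies at 0.0 kcal/mol against the start, which counts as level. The passage with C7 facing C10 was not computed.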